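`CS[C:6](=[S:5])[O:9][CH2:2]/[CH:3]=[CH:8]/O[Si](C)(C)C`

The question: how high is the barrier of this one step at each of several levels of theory, and what does going from the geometry's own level to each of the others do to it?

The ring of six atoms in which the bonds change at the saddle point runs S5, C6, O9, C2, C3, C8 and back to S5, in the step `CS[C:6](=[S:5])[O:9][CH2:2]/[CH:3]=[CH:8]/O[Si](C)(C)C>>CS[C:6]([S:5][C@H:8](O[Si](C)(C)C)[CH:3]=[CH2:2])=[O:9]`. Its shape there is a boat.

As drawn, from left to right, this step is a [3,3] rearrangement of an O-allylic thiono compound to the S-allylic thiolo compound, drawn as one step.

Read the two sides. In the reactant, C6 carries a methylthio group, a double bond to S5 and a single bond to O9. O9 is joined to C2, C2 to C3, and C3 is double-bonded to C8, which bears the trimethylsilyloxy group. In the product, C8 carries S5, that same silyloxy group and C3, and C2 is a terminal methylene end. So S5-C8 forms and O9-C2 breaks. C6-O9 rises to a double bond and S5-C6 drops to a single bond. C2-C3 rises to a double bond and C3-C8 drops to a single bond.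

The saddle point and the minima on both sides were optimised at B3LYP-D3(BJ)/def2-SVP in gas phase, and every other level is a single point on those geometries. How far does each of these levels shift the barrier, and in which direction? And where does each place the product?

What follows is electronic energy at B3LYP-D3(BJ)/def2-SVP in the gas phase, with each barrier counted from the reactant at its lowest located minimum, wherever nothing else is named.

Start with the shifts. The opening change swaps the functional and keeps the basis set.
From B3LYP-D3(BJ)/def2-SVP to PBE0-D3(BJ)/def2-SVP//B3LYP-D3(BJ)/def2-SVP the barrier, counted from the reactant at its lowest located minimum, rises by 3.9 kcal/mol; both barriers are in electronic energy in the gas phase. A third functional on that basis set comes next. From B3LYP-D3(BJ)/def2-SVP to ωB97X-D/def2-SVP//B3LYP-D3(BJ)/def2-SVP the barrier, counted from the reactant at its lowest located minimum, rises by 6.4 kcal/mol; both barriers are in electronic energy in the gas phase. Now this functional stays and the basis set changes. From B3LYP-D3(BJ)/def2-SVP to ωB97X-D/def2-TZVP//B3LYP-D3(BJ)/def2-SVP the barrier, counted from the reactant at its lowest located minimum, rises by 5.2 kcal/mol; both barriers are in electronic energy in the gas phase. Another functional then takes its place on that new basis set. From B3LYP-D3(BJ)/def2-SVP to ωB97M-V/def2-TZVP//B3LYP-D3(BJ)/def2-SVP the barrier, counted from the reactant at its lowest located minimum, rises by 6.1 kcal/mol; both barriers are in electronic energy in the gas phase. The final level brings its own functional and its own basis set. From B3LYP-D3(BJ)/def2-SVP to M06-2X/6-311+G(d,p)//B3LYP-D3(BJ)/def2-SVP the barrier, counted from the reactant at its lowest located minimum, rises by 6.2 kcal/mol; both barriers are in electronic energy in the gas phase.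

Now the barriers themselves, in the same order of levels. The starting point is a barrier of 17.5 kcal/mol in electronic energy above the reactant at its lowest located minimum at B3LYP-D3(BJ)/def2-SVP in the gas phase. Beside it stands a barrier of 21.4 kcal/mol in electronic energy above the reactant at its lowest located minimum at PBE0-D3(BJ)/def2-SVP//B3LYP-D3(BJ)/def2-SVP in the gas phase. The next single point yields a barrier of 23.9 kcal/mol in electronic energy above the reactant at its lowest located minimum at ωB97X-D/def2-SVP//B3LYP-D3(BJ)/def2-SVP in the gas phase. With the change of basis set comes a barrier of 22.7 kcal/mol in electronic energy above the reactant at its lowest located minimum at ωB97X-D/def2-TZVP//B3LYP-D3(BJ)/def2-SVP in the gas phase. The calculation then arrives at a barrier of 23.6 kcal/mol in electronic energy above the reactant at its lowest located minimum at ωB97M-V/def2-TZVP//B3LYP-D3(BJ)/def2-SVP in the gas phase. The sequence closes with a barrier of 23.7 kcal/mol in electronic energy above the reactant at its lowest located minimum at M06-2X/6-311+G(d,p)//B3LYP-D3(BJ)/def2-SVP in the gas phase.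

The product side remains, taken in the same order. The step starts with a -8.1 kcal/mol reaction energy in electronic energy between the reactant and the product, each at its lowest located minimum at B3LYP-D3(BJ)/def2-SVP in the gas phase. Beside it stands a -7.3 kcal/mol reaction energy in electronic energy between the reactant and the product, each at its lowest located minimum at PBE0-D3(BJ)/def2-SVP//B3LYP-D3(BJ)/def2-SVP in the gas phase. Next comes a -7.0 kcal/mol reaction energy in electronic energy between the reactant and the product, each at its lowest located minimum at ωB97X-D/def2-SVP//B3LYP-D3(BJ)/def2-SVP in the gas phase. The following single point yields a -9.1 kcal/mol reaction energy in electronic energy between the reactant and the product, each at its lowest located minimum at ωB97X-D/def2-TZVP//B3LYP-D3(BJ)/def2-SVP in the gas phase. After it stands a -9.2 kcal/mol reaction energy in electronic energy between the reactant and the product, each at its lowest located minimum at ωB97M-V/def2-TZVP//B3LYP-D3(BJ)/def2-SVP in the gas phase. The sequence closes with a -7.5 kcal/mol reaction energy in electronic energy between the reactant and the product, each at its lowest located minimum at M06-2X/6-311+G(d,p)//B3LYP-D3(BJ)/def2-SVP in the gas phase.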